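Which bonds change in this step, and what barrier does the calculation give for it?

Let us start from the drawing: `[H]/N=[CH:4]\[CH:1]=C.CC(N)[OH:2]>>[H]/N=[CH:4]\[O:2]C(C)N.C=[CH2:1]`. A carbon-hydrogen bond forms, a carbon-oxygen bond forms, a carbon-carbon bond breaks and a hydrogen-oxygen bond breaks: this step and the other members of its class, steps that start from two molecules, taken from a public data set and computed anew, share this pattern of bonds. Membership goes by the changing bonds and by which of them share an atom, not by what else the molecules bear; the largest member has 10 non-hydrogen atoms.

Look at what sits on the reacting atoms and next to them. In `[H]/N=[CH:4]\[CH:1]=C`, C4 bears one hydrogen and is doubly bonded to a nitrogen that carries a hydrogen of its own. A single bond joins C4 to C1, and C1 bears one hydrogen and is doubly bonded to a methylene end. In `CC(N)[OH:2]`, O2 is a hydroxyl oxygen carrying H2. The carbon next to O2 bears a methyl group, an amino group and one hydrogen.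

Now the changes. The O2-H2 bond breaks and H2-C1 forms, which moves H2 from the oxygen onto C1. The C4-C1 bond breaks and O2-C4 forms. At the saddle point, O2, H2, C1 and C4 form a ring of four atoms. In the products, C4 bears O2 in the place of C1, which gives `[H]/N=[CH:4]\[O:2]C(C)N`. C1 bears the former H2 in the place of C4, which gives ethene, `C=C`.

The geometries come from B3LYP-D3(BJ)/def2-SVP; the barriers, electronic energies in the gas phase, count from the separated molecules. This step's barrier reads 76.9 kcal/mol at B3LYP/def2-SVP and 72.7 kcal/mol at B3LYP-D3(BJ)/def2-SVP, a move by -4.2 kcal/mol. That move has a median of -4.2 kcal/mol in its class (69 steps computed alike) and runs from -5.2 kcal/mol to -3.4 kcal/mol in eight of ten: this step lies inside that span. To estimate the barrier at B3LYP-D3(BJ)/def2-SVP of a next step computed alike, take its barrier at B3LYP/def2-SVP, add the median of the class and keep 1.0 kcal/mol as allowance; eight of ten or more of the counted steps lay inside. Taken as it is, this step's barrier at B3LYP/def2-SVP misses the one at B3LYP-D3(BJ)/def2-SVP by 4.2 kcal/mol; once the median is added the distance is 0.0 kcal/mol (the sum: 72.7 kcal/mol): within the allowance. This step is itself among the 69 steps counted.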